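Start with what sits on the reacting atoms in `CCC/[C:4](C)=[S+:7]/[O-:8].C[C:1]#[C:2]c1ncco1>>CCC[C@:4]1(C)[S:7][O:8][C:2](c2ncco2)=[C:1]1C`. On the left, C4 carries a propyl group and a methyl group and is double-bonded to S7, and S7 holds O8, with a formal plus on sulfur and a formal minus on oxygen. The alkyne carbons are C1, which bears a methyl group, and C2, which bears an oxazole ring through the ring carbon between its oxygen and nitrogen.

As drawn, from left to right, this step is a 1,3-dipolar cycloaddition of a sulfine (a thiocarbonyl oxide) to an alkyne.

Reading across the arrow, two bonds form: C4-C1 and O8-C2. That closes a five-membered ring of C4, S7, O8, C2 and C1. C4-S7 drops to a single bond, and C1-C2 is drawn as a triple bond on the left and a double bond on the right. C4 ends up with four different groups on it.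

How hard is this ring closure, and where does it land? The forecaster reasoned that the groups on C4 and C1 would get in the way of the new carbon-carbon bond and raise the barrier. It expected a further cost from bending the rigid alkyne toward its product shape. The forecaster expected the product to lie below the starting complex. It reasoned that a triple bond becoming a double bond should pay off, with the weak carbon-sulfur pi bond traded for two new single bonds. It expected the carbon-oxygen bond to be the strong one of the pair. The forecaster thought the weak sulfur-oxygen bond kept in the ring should give part of that back, and it reasoned that the fully substituted C4 in the ring should do the same.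

Now the calculation takes over. What follows is electronic energy at ωB97M-V/def2-TZVP on geometries from B3LYP-D3(BJ)/def2-SVP in the gas phase wherever nothing else is named, with each barrier counted from the complex of the two partners. The ring closure costs a barrier of 33.1 kcal/mol in electronic energy above the complex of the two partners at ωB97M-V/def2-TZVP//B3LYP-D3(BJ)/def2-SVP in the gas phase. The blind forecast of 22.0 kcal/mol for the barrier in electronic energy above the complex of the two partners at ωB97M-V/def2-TZVP//B3LYP-D3(BJ)/def2-SVP in the gas phase came out 11.1 kcal/mol too low.

How far does that figure move with the method? With the saddle point and the minima on both sides kept as optimised at B3LYP-D3(BJ)/def2-SVP, the barrier in electronic energy above the complex of the two partners in the gas phase comes to 26.4 kcal/mol at B3LYP-D3(BJ)/def2-SVP, 25.7 kcal/mol at B3LYP-D3(BJ)/6-31G(d), 29.5 kcal/mol at PBE0-D3(BJ)/def2-TZVP and 33.1 kcal/mol at ωB97M-V/def2-TZVP. With the functional kept and the basis set swapped, in electronic energy in the gas phase, the change from B3LYP-D3(BJ)/def2-SVP to B3LYP-D3(BJ)/6-31G(d)//B3LYP-D3(BJ)/def2-SVP moves the barrier, counted from the complex of the two partners, by 0.6 kcal/mol, which counts as about the same. Swapping the whole method, in electronic energy in the gas phase, the change from B3LYP-D3(BJ)/def2-SVP to PBE0-D3(BJ)/def2-TZVP//B3LYP-D3(BJ)/def2-SVP raises the barrier, counted from the complex of the two partners, by 3.1 kcal/mol.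

That leaves the far end of the path. The step ends at a reaction energy of -40.8 kcal/mol in electronic energy between the minima at the two ends of the path at ωB97M-V/def2-TZVP//B3LYP-D3(BJ)/def2-SVP in the gas phase. The blind forecast of -38.0 kcal/mol for the reaction energy in electronic energy between the minima at the two ends of the path at ωB97M-V/def2-TZVP//B3LYP-D3(BJ)/def2-SVP in the gas phase came out 2.8 kcal/mol too high. The level behind the geometries gives a reaction energy of -47.7 kcal/mol in electronic energy between the minima at the two ends of the path at B3LYP-D3(BJ)/def2-SVP in the gas phase.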